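Question: how high is the barrier for the shift of the allyl group in `[CH2:3]=[CH:7][CH2:1][O:5][c:9]1[cH:6][cH:4][cH:10][cH:2][c:8]1C(=O)OC` from oxygen to ring carbon, and what does that figure depend on?

Read the structures as drawn. The ether oxygen O5 sits on ring carbon C9 and carries the allyl chain C1, C7, C3. One neighbour of C9 in the ring, C8, bears the methyl ester group. The other neighbour, C6, bears only hydrogen. In the step O5-C1 breaks and C6-C3 forms, giving `[CH2:1]=[CH:7][CH2:3][C@@H:6]1[CH:4]=[CH:10][CH:2]=[C:8](C(=O)OC)[C:9]1=[O:5]`, where C9-O5 rises to a double bond, C1-C7 rises to a double bond and C3-C7 drops to a single bond. The atoms O5, C1, C7, C3, C6 and C9 make up the six-membered ring of the transition state, a chair.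

The forecaster reasoned that the ester group pulls electron density out of the ring, and that this should make the attack by C6 somewhat harder than in an ether without it. It reasoned that the delocalised stabilisation of the benzene ring is given up in the product and not yet recovered by a later hydrogen shift. The new carbonyl group and the trade of a carbon-oxygen single bond for a carbon-carbon single bond were expected to repay part of that cost, so the step should cost energy overall. The barrier was expected to be that of an ordinary pericyclic shift through a chair, and the forecaster thought it would be pushed upward by the stabilisation already being lost at the saddle point.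

Now an energy is needed, and with it a convention: energies are given in electronic energy at ωB97M-V/def2-TZVP//B3LYP-D3(BJ)/def2-SVP in the gas phase, unless something else is named, and a barrier is counted from the reactant at its lowest located minimum. For the saddle point the calculation finds a 39.5 kcal/mol barrier in electronic energy above the reactant at its lowest located minimum at ωB97M-V/def2-TZVP//B3LYP-D3(BJ)/def2-SVP in the gas phase. On the barrier, the blind forecast of 33.0 kcal/mol for the barrier in electronic energy above the reactant at its lowest located minimum at ωB97M-V/def2-TZVP//B3LYP-D3(BJ)/def2-SVP in the gas phase lies 6.5 kcal/mol under the calculated value. The product side comes out with a reaction energy of 9.6 kcal/mol in electronic energy between the separate, relaxed molecules of the two sides at ωB97M-V/def2-TZVP//B3LYP-D3(BJ)/def2-SVP in the gas phase. The blind forecast of 6.0 kcal/mol for the reaction energy in electronic energy between the separate, relaxed molecules of the two sides at ωB97M-V/def2-TZVP//B3LYP-D3(BJ)/def2-SVP in the gas phase lies 3.6 kcal/mol under the calculated value.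

The starting point of the count is one thing the figure depends on. The path that runs back from the saddle point ends in a minimum of its own. For this starting point the computed climb is a 37.6 kcal/mol barrier in electronic energy above the minimum at the reactant end of the path at ωB97M-V/def2-TZVP//B3LYP-D3(BJ)/def2-SVP in the gas phase.

The level of theory is the other. Keeping the structures of the saddle point and of the minima on both sides as B3LYP-D3(BJ)/def2-SVP gave them, the barrier in electronic energy above the reactant at its lowest located minimum in the gas phase is 33.5 kcal/mol at B3LYP-D3(BJ)/def2-SVP, 39.1 kcal/mol at M06-2X/6-311+G(d,p), 40.9 kcal/mol at M06-2X/def2-TZVP, 35.4 kcal/mol at PBE0-D3(BJ)/def2-TZVP and 39.5 kcal/mol at ωB97M-V/def2-TZVP. Set against the geometry's own level, going from B3LYP-D3(BJ)/def2-SVP to PBE0-D3(BJ)/def2-TZVP//B3LYP-D3(BJ)/def2-SVP, in electronic energy in the gas phase, raises the barrier, counted from the reactant at its lowest located minimum, by 1.9 kcal/mol. With one of the two other combinations, going from B3LYP-D3(BJ)/def2-SVP to M06-2X/6-311+G(d,p)//B3LYP-D3(BJ)/def2-SVP, in electronic energy in the gas phase, raises the barrier, counted from the reactant at its lowest located minimum, by 5.6 kcal/mol. Finally, going from B3LYP-D3(BJ)/def2-SVP to M06-2X/def2-TZVP//B3LYP-D3(BJ)/def2-SVP, in electronic energy in the gas phase, raises the barrier, counted from the reactant at its lowest located minimum, by 7.4 kcal/mol.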